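`[CH2:5]1[N:3]([CH:1]2CCN(C(=O)c3ccc(cc3)Cl)CC2)[C@H:8]([CH2:9][N:4]([CH2:6]1)[c:2]1c(Cl)nc(c(N)n1)C(N)=O)[CH2:7]C`

We begin with the ring that moves, C8-C9-N4-C6-C5-N3, and we draw the whole molecule around it: `[CH2:5]1[N:3]([CH:1]2CCN(C(=O)c3ccc(cc3)Cl)CC2)[C@H:8]([CH2:9][N:4]([CH2:6]1)[c:2]1c(Cl)nc(c(N)n1)C(N)=O)[CH2:7]C`. The step is a piperazine ring moving out of its chair. On the board, N4 carries the chloropyrazine through C2, N3 carries the piperidine through C1, and C8 carries the ethyl group through C7. OrbMol v2 (a neural network potential) produced both energies and geometries. C7 on C8 is axial, C2 on N4 is equatorial and C1 on N3 is equatorial in the starting chair. Whether this chair is the lower of the two was not computed.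

The forecaster started from a saturated carbocycle passing from chair to twist-boat, and reasoned that two ring nitrogens, with no axial hydrogens and pyramids free to adjust, took a little torsional strain off the barrier. N4 was judged almost flat, its lone pair feeding the electron-poor chloropyrazine, which eased the torsions around C9 and C6 and promised a slightly lower barrier. Against that, the forecaster weighed the lost conjugation and the new contact with the hydrogens on C9 and C6 once the ring twisted, given that the aryl group with its ortho chlorine had to stay in plane. The ethyl group on C8 was thought to sit axial to avoid a gauche contact with the equatorial piperidine on N3, at the price of contacts with the axial hydrogen on C5 and the region around N4. The twist-boat was expected to let C7 swing toward a pseudo-equatorial direction, though it might bring C7 and C1 together, which left only a small net gain. The forecaster therefore settled on a barrier a little below the carbocyclic value and a twist-boat a little below its usual height, with the distant benzoyl amide as a spectator.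

Now we put the forecast aside and walk the calculated path. What does the ring do? The ring sets out as a chair and finishes as a twist-boat. The step ends before the opposite chair, which was not computed. We look at the two nitrogens in turn. At the saddle point the total of the bond angles around N4 comes to 360°; it is about 340° in the chair and about 355° in the twist-boat. N4-C2 turns as well on the way. The sum of the three bond angles at N3 moves from about 340° through 337° at the saddle point to about 340°. What does the move cost? Barriers start from the starting form, in gas-phase electronic energy. We find a barrier of 7.3 kcal/mol. The barrier belongs to one initial conformer. The guess of 9.5 kcal/mol for the barrier was 2.2 kcal/mol too high. Where does the path end? Counted from the start, the final form is 2.3 kcal/mol higher. The guess for the end minus the start, 4.5 kcal/mol, turned out 2.2 kcal/mol too high. We also write down a barrier of 5.0 kcal/mol for the way back. The potential was fitted to ωB97M-V/def2-TZVPD.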